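`C[C:7](=[C:6]=O)[C@H:4](C)N`

Read the drawing for what sits at the reacting atoms: C4 carries a methyl group, an amino group and H4, C7 carries a methyl group and is joined to C4, and C6 is the central carbon of a ketene, double-bonded to C7 and to its oxygen: `C[C:7](=[C:6]=O)[C@H:4](C)N>>C[C@H:7]1[C:6](=O)[C@:4]1(C)N`. A class here gathers steps in which the same bonds change; in this step a carbon-carbon bond forms, a carbon-hydrogen bond forms, a carbon-hydrogen bond breaks and a carbon-carbon double bond becomes a single bond; its fellow members are steps that start from one molecule, from a public data set, recomputed here. Of a structure only the changing bonds, and which of them have an atom in common, decide on membership; 9 non-hydrogen atoms is the largest member's size. The starting molecule is an open-chain ketene with an amine carbon, C4, right next to its C7 end. H4 shifts from C4 to C7, so C4-H4 breaks and C7-H4 forms. In the same step C4-C6 forms, and C7-C6 drops to a single bond. At the saddle point the reacting atoms C4, C6, C7 and H4 form a ring of four atoms. The product is a cyclopropanone: its new three-membered ring is made of C4, C6 and C7, with C6 as the ring's ketone carbon. C7 now bears the former H4 beside its methyl group and has become a stereocentre as drawn, and C4 bears its methyl and amino groups with the new bond to C6 in place of H4. Both barriers are electronic energies in the gas phase, counted from the minimum at the reactant end of the path, on geometries from B3LYP-D3(BJ)/def2-SVP. The barrier of this step: 67.5 kcal/mol at B3LYP/def2-SVP; 67.8 kcal/mol at B3LYP-D3(BJ)/def2-SVP; the move, +0.3 kcal/mol. Among the 53 steps of its class computed alike the median move is +0.1 kcal/mol; between -0.6 kcal/mol and +0.7 kcal/mol lie eight of ten: this step lies inside that span. A small median move, +0.1 kcal/mol: the allowance is what to mind; the barrier at B3LYP-D3(BJ)/def2-SVP of a next step computed alike is estimated by its barrier at B3LYP/def2-SVP with the class's median added, give or take 0.7 kcal/mol: in the class itself that held for eight of ten or more of the steps. This step's own barriers, 67.5 kcal/mol at B3LYP/def2-SVP and 67.8 kcal/mol at B3LYP-D3(BJ)/def2-SVP, differ by 0.3 kcal/mol; adding the median gives 67.6 kcal/mol and leaves 0.2 kcal/mol: within the allowance. This step is one of the 53 steps counted.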